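In the step `C/[N:9]=[C:3](N)\[C:4](N)=[CH:2]\N>>C[N:9]1[CH:2](N)[C:4](N)=[C:3]1N`, each of the three carbon atoms C2, C3 and C4 carries an amino group, and the fourth reacting atom, N9, carries a methyl group. Its class: steps of two public data sets, computed anew, in which bonds between the same elements form, break and change their order in the same pattern. C2 also carries one hydrogen, while C3 and C4 carry none, and N9 has no hydrogen of its own. The reactant is an open conjugated chain of four atoms, with N9 at one end and C2 at the other. N9 is doubly bonded to C3, C3 is singly bonded to C4, and C4 is doubly bonded to C2. Two units can be read off this chain: N9 and C3, with the amino group on C3, make up an amidine, and C4 and C2 make up an alkene with an amino group at each end. N9 and C2 are not bonded to each other in the reactant. Reactant and product are isomers, with one molecule on each side of the arrow and no atom entering or leaving. One bond forms, C2-N9, which joins the two ends of the chain, and no bond breaks. C4-C2 drops to a single bond, C3-C4 rises to a double bond, and C3-N9 drops to a single bond. The bonds to the methyl group and to the three amino groups stand unchanged on both sides. At the saddle point the reacting atoms form a ring of four atoms. The product holds a ring of four atoms: N9 now has three single bonds, to its methyl group, C2 and C3; C2 is a saturated carbon bearing its hydrogen and amino group; and the amino groups on C3 and C4 stand on the ring's one double bond. Electronic energies in the gas phase, barriers from the minimum at the reactant end of the path; both levels on geometries from B3LYP-D3(BJ)/def2-SVP. At B3LYP/def2-SVP this step's barrier is 43.8 kcal/mol, at B3LYP-D3(BJ)/def2-SVP 43.8 kcal/mol: a move by 0.0 kcal/mol. In its class, 261 steps computed alike, the same change comes to -0.1 kcal/mol in the median and to between -0.7 kcal/mol and +0.4 kcal/mol in eight of ten: this step lies inside that span. Between B3LYP/def2-SVP and B3LYP-D3(BJ)/def2-SVP the class's median move is small, -0.1 kcal/mol: on a next step of this class computed alike it is the allowance that counts: 0.6 kcal/mol around the barrier at B3LYP/def2-SVP with the median added, as in eight of ten or more of these steps. On this step itself 43.8 kcal/mol with the median added gives 43.7 kcal/mol, 0.1 kcal/mol from the 43.8 kcal/mol at B3LYP-D3(BJ)/def2-SVP: within that allowance; with nothing added the two barriers lie 0.0 kcal/mol apart; this step is itself among the 261 steps counted.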